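The two reactants, `[CH2:3]=[CH:7][C@@H:8]([O:2][C:4](=[CH2:9])OC)C1CC1` and `[CH2:3]=[CH:7][C@H:8]([O:2][C:4](=[CH2:9])OC)OC(C)C`, share one frame: C4 bears a methoxy group, a methylene end C9 and O2, and O2 is joined to C8, which carries a vinyl unit made of C7 and C3. The one difference is the group on C8: a cyclopropyl ring in one member, an isopropoxy group in the other. The varied group therefore sits on an atom that loses a bond: O2-C8 breaks, C9-C3 forms, and the transition state is a boat in which the reacting atoms form a ring of six atoms. In the products, `CO[C:4](=[O:2])[CH2:9][CH2:3]/[CH:7]=[CH:8]\C1CC1` and `CO[C:4](=[O:2])[CH2:9][CH2:3]/[CH:7]=[CH:8]\OC(C)C`, C3-C7 and C4-C9 have dropped to single bonds, C8-C7 is a double bond bearing the varied group and C4-O2 is the carbonyl of an ester.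

The forecaster pictured positive charge gathering at C8 as the bond to O2 loosened. Whatever best supported that charge should lower the barrier. A cyclopropyl group should help through its bent ring bonds, and an isopropoxy group should help more strongly through an oxygen lone pair. Against this, the forecaster expected a penalty from the two oxygens on C8 in the reactant, which would give up some lone-pair stabilization. Weighing the two, the forecaster concluded that the isopropoxy member would have the lower barrier, and it guessed a rough size for the gap.

Barriers are counted from the reactant at its lowest located minimum; unless something else is named they are given in electronic energy, in the gas phase, at ωB97M-V/def2-TZVP//B3LYP-D3(BJ)/def2-SVP. The blind forecast that the isopropoxy member would have the lower barrier holds: the barrier in electronic energy above the reactant at its lowest located minimum at ωB97M-V/def2-TZVP//B3LYP-D3(BJ)/def2-SVP in the gas phase for the cyclopropyl member, 27.1 kcal/mol, is higher than that for the isopropoxy member, 22.3 kcal/mol. In the calculation, the barrier in electronic energy above the reactant at its lowest located minimum at ωB97M-V/def2-TZVP//B3LYP-D3(BJ)/def2-SVP in the gas phase of the isopropoxy member lies 4.8 kcal/mol below that of the cyclopropyl member. On the size of the gap, the blind forecast of 2.0 kcal/mol for the gap by which the isopropoxy member would lie below the other, both barriers taken in electronic energy above the reactant at its lowest located minimum at ωB97M-V/def2-TZVP//B3LYP-D3(BJ)/def2-SVP in the gas phase, came out 2.8 kcal/mol too small.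

The group sits on C8, and the bond to ask about is O2-C8. By bond order is meant the Wiberg bond order in the IAO basis, at B3LYP-D3(BJ)/def2-SVP. The share of its change in bond order that O2-C8 has made at the transition state of the isopropoxy member, 59%, is larger than that at the transition state of the cyclopropyl member, 52%, and O2-C8 at the transition state of the isopropoxy member, 1.95 Å, is longer than that bond at the transition state of the cyclopropyl member, 1.91 Å. The other bond to ask about is C9-C3, which forms between the methylene end C9 and C3. The share of its change in bond order that C9-C3 has made at the transition state of the cyclopropyl member, 20%, and that at the transition state of the isopropoxy member, 17%, are about the same, and in the optimised structures C9-C3 at the transition state of the isopropoxy member, 2.73 Å, is longer than that bond at the transition state of the cyclopropyl member, 2.65 Å. Within each member, at the transition state of the cyclopropyl member, O2-C8 is further along than C9-C3, and at the transition state of the isopropoxy member, C9-C3 is less advanced than O2-C8. Along the path, the transition state is early in both members. Where the step ends, the reaction energy in electronic energy between the separate, relaxed molecules of the two sides at ωB97M-V/def2-TZVP//B3LYP-D3(BJ)/def2-SVP in the gas phase for the isopropoxy member, -35.4 kcal/mol, is higher than that for the cyclopropyl member, -36.5 kcal/mol. For comparison, the barrier in electronic energy above the reactant at its lowest located minimum at B3LYP-D3(BJ)/def2-SVP in the gas phase for the isopropoxy member, 15.6 kcal/mol, is lower than that for the cyclopropyl member, 21.4 kcal/mol.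

Does the C9-C3 distance at the transition state go along with the barrier here?

In this pair the lower barrier in electronic energy above the reactant at its lowest located minimum at ωB97M-V/def2-TZVP//B3LYP-D3(BJ)/def2-SVP in the gas phase goes with the longer C9-C3 distance at the transition state.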